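Question: how high is the barrier, and what does the transition state look like, when `COC(=O)[C:7](C#N)=[N+:2]=[N-:6]` adds to `[CH:3]#[C:4]COC` to give `COCC1=CN=N[C@]1(C#N)C(=O)OC`?

The forecaster could see the drawn structures, the list of bonds that change, and the level and medium that were asked for; it could see no energy, no length and no bond order. The structures themselves say this. Partner A is `COC(=O)[C:7](C#N)=[N+:2]=[N-:6]`, which bears N2, N6 and C7, and partner B is `[CH:3]#[C:4]COC`, which bears C3 and C4. C7 bears a cyano group and an ester group. C4 bears the methoxymethyl group, and C3 is the end of the alkyne that bears hydrogen. C7-C4 forms and N6-C3 forms, so a ring closes in the product, and that ring holds N2, N6, C3, C4 and C7.

From there the forecast went on by argument alone. The forecaster reasoned that the two groups on C7 should leave the diazo compound short of electrons, so that the alkyne would be the one to donate. It thought that the ester group should steady the diazo carbon and take away some reactivity, but it expected the pairing of the two molecules to keep the barrier moderate. The forecaster judged that the addition should give off much energy, since two sigma bonds would be made. It therefore expected an early transition state, and it expected both forming bonds to be long there still. For the two lengths the forecaster reasoned that the terminal nitrogen and the terminal alkyne carbon would be the ends that seek each other. It guessed that N6-C3 should be the shorter of the two contacts and C7-C4 the longer.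

Now the calculation, beginning with geometry. At the saddle point the reacting atoms form a ring of five atoms, with the ester carbonyl group s-trans to the C7-N2 double bond, and the path has a single stage. The optimised structure has C7-C4 measuring 2.31 Å at the transition state. On this contact, the forecast of 2.40 Å for C7-C4 came out 0.09 Å too long, which counts as a hit. The other new contact is N6-C3 measuring 2.09 Å. The forecast of 2.20 Å for N6-C3 came out 0.11 Å too long, which counts as a hit.

How far have the two bonds come by then? A definition is needed here: by bond order is meant the Wiberg bond order in the IAO basis, by charge the IAO charge, at B3LYP-D3(BJ)/def2-SVP. In these terms C7-C4 stands at 27% of its change in bond order at the transition state, and N6-C3 stands at 33% of its change in bond order. Over the pair, the two forming bonds have made 30% of their change in bond order on average. As to where on the path the saddle point lies, the blind forecast that the transition state would be early holds: this is an early transition state.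

The energy is left. The convention is that what follows is electronic energy at ωB97M-V/def2-TZVP on geometries from B3LYP-D3(BJ)/def2-SVP in the gas phase wherever nothing else is named, with each barrier counted from the separated molecules. The product side lies at a -44.0 kcal/mol reaction energy in electronic energy between the separate, relaxed molecules of the two sides at ωB97M-V/def2-TZVP//B3LYP-D3(BJ)/def2-SVP in the gas phase. For the climb to the saddle point the calculation finds a barrier in electronic energy above the separated molecules at ωB97M-V/def2-TZVP//B3LYP-D3(BJ)/def2-SVP in the gas phase that comes to 20.6 kcal/mol. Set against that number, the blind forecast of 16.0 kcal/mol for the barrier in electronic energy above the separated molecules at ωB97M-V/def2-TZVP//B3LYP-D3(BJ)/def2-SVP in the gas phase came out 4.6 kcal/mol too low.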